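`F[C:6]F.C[C:1](C)=[CH:2]c1ccoc1>>C[C:1]1(C)[C:6](F)(F)[C@H:2]1c1ccoc1`

`F[C:6]F.C[C:1](C)=[CH:2]CC#N>>C[C:1]1(C)[C:6](F)(F)[C@H:2]1CC#N`

The two reactions shown share their class: either one, taken from left to right as drawn, is an addition of a singlet carbene to an alkene (cyclopropanation).

Both reactions have difluorocarbene on the left-hand side, with C6 as its carbon atom, beside an alkene whose double bond joins C1 and C2, with two methyl groups on C1. The right-hand side of each holds a single molecule built on a three-membered carbon ring of C1, C2 and C6, in which C6 carries the two fluorine atoms. This ring has two bonds that the left-hand side lacks: C6-C1 and C6-C2 form. What is gone is the second bond between C1 and C2: C1-C2 drops to a single bond. The one group that is changed stands on C2. In the 3-furyl member it is a furan ring, bound through a ring carbon that is not adjacent to the ring oxygen; in the cyanomethyl member it is a methylene unit carrying a cyano group. On the left-hand side this group sits on an atom of the double bond; on the right-hand side it sits on the same atom, now a ring atom that carries the new bond C6-C2. In both members, then, the group stands directly on an atom whose bonds change, and none of its own bonds is among those that change.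

In the solvent model no structure is relaxed again: reactants and products stand as optimised in the gas phase; lower means more negative or less positive, and a lower member is named only where the two differ by more than 1.0 kcal/mol; the level B3LYP-D3(BJ)/def2-SVP and electronic energy are common to the four reaction energies; one definition serves both members: right-hand side less left-hand side, taken between the separate, relaxed molecules of the two sides. In the gas phase, -54.0 kcal/mol is computed as the reaction energy of the 3-furyl member, -56.0 kcal/mol as that of the cyanomethyl member; the difference comes to 2.0 kcal/mol, and the lower value belongs to the cyanomethyl member. The 3-furyl member has a reaction energy of -53.5 kcal/mol in a conductor-like polarizable continuum model of toluene, the cyanomethyl member one of -55.5 kcal/mol, so that the cyanomethyl member lies 2.0 kcal/mol lower. The difference, the cyanomethyl member's reaction energy less the 3-furyl member's, is what a formal exchange would cost or give: the cyanomethyl member's reaction forwards together with the 3-furyl member's backwards. Between the gas phase and the conductor-like model of toluene the shifts in reaction energy are +0.5 kcal/mol for the 3-furyl member, +0.5 kcal/mol for the cyanomethyl member: the difference stays at -2.0 kcal/mol, the same to the tenth. The count for this class covers 106 pairs built from 78 reactions: a reaction energy shifts by 0.3 kcal/mol in the median, a difference by 0.1 kcal/mol (sizes only); eight in ten differences change by 0.3 kcal/mol at most; 65 pairs can be ranked in the gas phase, and in the conductor-like model of toluene the ranking is unchanged in 64, reversed in none and lost, as too close, in 1; this pair is part of that count. For one more pair from the class, take the difference as it stands in the gas phase and use that value in the conductor-like model of toluene: eight pairs out of ten stay within 0.3 kcal/mol; in 64 of the 65 ranked pairs the lower member stays the same; one reaction energy alone shifts by 0.3 kcal/mol in the median, at least double the 0.1 kcal/mol of a difference; what is measured is the change of medium, not the error of the continuum model. In this pair the difference is the same to the tenth at both settings, within the rule's 0.3 kcal/mol; the ranking is the same both times: the cyanomethyl member lies lower in the gas phase and in the conductor-like model of toluene.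

How often such an estimate holds was counted on some computed cases of the class; for further cases it may hold less often.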